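In the step `COC[N:2]=[N+:4]=[N-:6].CCC(=O)/[CH:8]=[CH:7]/C>>CCC(=O)[C@@H:8]1[N:6]=[N:4][N:2](COC)[C@H:7]1C`, how high is the barrier, and how does the quoted number change with the level and the medium?

On the azide, N2 carries the methoxymethyl group, N4 stands in the middle and N6 is the free terminal nitrogen. On the alkene, C8 carries the ketone group and C7 carries a methyl group. Two bonds form, N2-C7 and N6-C8, so a ring of five atoms closes, and C7-C8 and N2-N4 each drop to a single bond. The step drawn here, read from left to right, is a 1,3-dipolar cycloaddition of an azide to an alkene.

The forecaster reasoned that this azide was a sluggish dipole. The forecaster assumed that the methoxymethyl group neither activated nor deactivated it. The methyl group on C7 should raise the climb somewhat. For the energy of the whole step, the forecaster reasoned that trading two pi bonds for two sigma bonds should make it clearly downhill. That same methyl group would reduce the driving force.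

Now the height of the climb. As a convention, unless something else is named, an energy here is an electronic energy at ωB97M-V/def2-TZVP on geometries from B3LYP-D3(BJ)/def2-SVP in the gas phase and a barrier is counted from the separated molecules. The calculation finds a 14.2 kcal/mol barrier above the separated molecules, in electronic energy at ωB97M-V/def2-TZVP//B3LYP-D3(BJ)/def2-SVP in the gas phase. On this height, the blind forecast of 22.5 kcal/mol for the barrier in electronic energy above the separated molecules at ωB97M-V/def2-TZVP//B3LYP-D3(BJ)/def2-SVP in the gas phase proved 8.3 kcal/mol too high.

Other levels can be applied to the same structures. With the saddle point and the minima on both sides kept as optimised at B3LYP-D3(BJ)/def2-SVP, the barrier in electronic energy above the separated molecules in the gas phase comes to 7.3 kcal/mol at B3LYP-D3(BJ)/def2-SVP, 12.7 kcal/mol at B3LYP-D3(BJ)/def2-TZVP, 13.1 kcal/mol at M06-2X/6-311+G(d,p), 11.8 kcal/mol at PBE0-D3(BJ)/def2-TZVP and 14.2 kcal/mol at ωB97M-V/def2-TZVP. Each of them can also be set against the level that made the geometries. Set against B3LYP-D3(BJ)/def2-SVP, B3LYP-D3(BJ)/def2-TZVP//B3LYP-D3(BJ)/def2-SVP raises the barrier, counted from the separated molecules, by 5.4 kcal/mol; both barriers are in electronic energy in the gas phase. In the same way, set against B3LYP-D3(BJ)/def2-SVP, M06-2X/6-311+G(d,p)//B3LYP-D3(BJ)/def2-SVP raises the barrier, counted from the separated molecules, by 5.8 kcal/mol; both barriers are in electronic energy in the gas phase. Likewise, set against B3LYP-D3(BJ)/def2-SVP, PBE0-D3(BJ)/def2-TZVP//B3LYP-D3(BJ)/def2-SVP raises the barrier, counted from the separated molecules, by 4.5 kcal/mol; both barriers are in electronic energy in the gas phase.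

Last comes the medium, through four continuum models. At B3LYP-D3(BJ)/def2-SVP, in electronic energy, a conductor-like polarizable continuum model of acetonitrile in place of the gas phase raises the barrier, counted from the separated molecules, by 2.3 kcal/mol. Next, at B3LYP-D3(BJ)/def2-SVP, in electronic energy, the SMD (solvation model based on density) continuum model of acetonitrile in place of the gas phase raises the barrier, counted from the separated molecules, by 1.3 kcal/mol. Then, at B3LYP-D3(BJ)/def2-SVP, in electronic energy, a conductor-like polarizable continuum model of toluene in place of the gas phase raises the barrier, counted from the separated molecules, by 1.3 kcal/mol. Finally, at B3LYP-D3(BJ)/def2-SVP, in electronic energy, the SMD (solvation model based on density) continuum model of toluene in place of the gas phase moves the barrier, counted from the separated molecules, by 0.6 kcal/mol: the two values count as about the same.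

What remains is where the step leads. The path ends with a reaction energy of -23.1 kcal/mol between the minima at the two ends of the path, in electronic energy at ωB97M-V/def2-TZVP//B3LYP-D3(BJ)/def2-SVP in the gas phase. It also carries a reaction energy of -18.3 kcal/mol between the minima at the two ends of the path, in electronic energy at B3LYP-D3(BJ)/def2-SVP in the gas phase. The two sides show a reaction energy of -30.5 kcal/mol between the separate, relaxed molecules of the two sides, in electronic energy at ωB97M-V/def2-TZVP//B3LYP-D3(BJ)/def2-SVP in the gas phase. On the driving force, the blind forecast of -30.0 kcal/mol for the reaction energy in electronic energy between the separate, relaxed molecules of the two sides at ωB97M-V/def2-TZVP//B3LYP-D3(BJ)/def2-SVP in the gas phase proved 0.5 kcal/mol too high, which counts as a hit.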